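`CN(C)C(=O)[C@]1(C)C[C@H:4]2[C:2](=O)[O:9][C@@H:1]1[CH:8]=[CH:7]2>>O=[C:2]=[O:9].CN(C)C(=O)[C@]1(C)C[CH:4]=[CH:7][CH:8]=[CH:1]1`

`CC1(C)C[C@H:4]2[C:2](=O)[O:9][C@@H:1]1[CH:8]=[CH:7]2>>O=[C:2]=[O:9].CC1(C)C[CH:4]=[CH:7][CH:8]=[CH:1]1`

Read from left to right, both reactions drawn here are of one class: each is a retro-Diels-Alder loss of carbon dioxide from the bicyclic adduct of a 2-pyrone and an alkene.

The single change between the two structures is one substituent: the dimethylcarbamoyl member carries a dimethylcarbamoyl group where the methyl member carries a methyl group. Each reactant is a bridged bicyclic lactone. Its bridgehead carbons, C1 and C4, are linked by three bridges of two atoms each. One is the lactone bridge of O9 and the carbonyl carbon C2, one is the alkene bridge of C7 and C8, and one is a saturated bridge of a quaternary carbon and a methylene carbon. The quaternary carbon is bonded to C1, and the methylene carbon to C4. The quaternary carbon bears the varied group and, in both members, a methyl group. The varied group therefore stands one atom away from C1, which loses a bond, and its own carbon keeps all four of its bonds.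

In both reactions, two bonds break in the same step: C4-C2 and C1-O9. No bond forms between atoms that were unbonded in the reactant. C4-C7 rises to a double bond, C8-C1 rises to a double bond, C7-C8 drops to a single bond, and O9-C2 rises to a double bond. The products are carbon dioxide, made of C2, O9 and the carbonyl oxygen, and a six-membered carbocycle with two conjugated double bonds, on whose saturated carbons the methylene and the substituted quaternary centre remain.

A gap is called only where it is larger than 1.0 kcal/mol; the two barriers have the same kind of zero: the reactant at its lowest located minimum; no structure is optimised anew in the solvent model: the geometries are the gas-phase ones; all barriers here are electronic energies from one level, B3LYP-D3(BJ)/def2-SVP.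

The dimethylcarbamoyl member comes to a barrier of 34.6 kcal/mol in the gas phase, the methyl member to one of 32.1 kcal/mol; the methyl member's is the lower by 2.5 kcal/mol.

In a conductor-like polarizable continuum model of acetonitrile one finds a barrier of 32.5 kcal/mol for the dimethylcarbamoyl member and of 30.0 kcal/mol for the methyl member; the gap is 2.5 kcal/mol, and the lower barrier is the methyl member's.

Between the gas phase and the conductor-like model of acetonitrile the two barriers move by -2.1 kcal/mol (the dimethylcarbamoyl member) and -2.1 kcal/mol (the methyl member); the gap, the methyl member's barrier less the dimethylcarbamoyl member's, stays at -2.5 kcal/mol: unchanged to the tenth.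

Across 115 counted pairs of 117 reactions in this class, a single barrier moves by a median of 2.1 kcal/mol, the gap of a pair by a median of 0.3 kcal/mol, signs left aside; eight of ten gaps stay within 0.5 kcal/mol; the order that is called in the gas phase, in 26 pairs, stands in the conductor-like model of acetonitrile in 23, is turned round in none and is too close to call in 3; the class's count takes in this pair too.

Should a further pair of this class come up, take the gap in the gas phase as the estimate of the gap in the conductor-like model of acetonitrile, usually to within 0.5 kcal/mol; a single barrier is another matter: its median move, 2.1 kcal/mol, is at least twice the gap's, 0.3 kcal/mol; how true the continuum model is lies outside these numbers.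

Here the gap moves by 0.0 kcal/mol, which is within the allowance of 0.5 kcal/mol; the pair's order holds: the methyl member has the lower barrier in the gas phase and in the conductor-like model of acetonitrile.

How often such an estimate holds was counted on some computed cases of the class; for further cases it may hold less often.

With the geometries unchanged, a better level, ωB97M-V/def2-TZVP, gives gas-phase barriers of 42.8 kcal/mol for the dimethylcarbamoyl member and 39.1 kcal/mol for the methyl member.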